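`C1[C@H]2C[O:7][CH2:6][C@@H]12`

Look at what sits on and next to the reacting atoms in this drawing: a methylene carbon, C6, with its two hydrogens H6a and H6b, bonded to the ether oxygen O7: `C1[C@H]2C[O:7][CH2:6][C@@H]12>>C1[C@H]2C[O+:7]=[C-:6][C@@H]12.[H][H]`. The bonds that change in this step: a hydrogen-hydrogen bond forms, two carbon-hydrogen bonds break and a carbon-oxygen single bond becomes a double bond; the members of its class, steps that start from one molecule, drawn from two public data sets and recomputed here, share this pattern. The sorting looks at the changing bonds and at which of them share an atom, at nothing beyond in the molecule; the members hold up to 8 non-hydrogen atoms. What is the molecule on the left? It is a saturated bicyclic ether of six heavy atoms: a five-membered ring holding O7 shares one carbon-carbon bond with a three-membered ring of carbons. And the neighbours of the reacting atoms? C6 is bonded to O7 and to one of the two carbons shared by the rings, while O7 has a second methylene carbon as its other neighbour. Which bonds change? C6-H6a and C6-H6b break in the same step, and H6a-H6b forms. At the saddle point, C6, H6a and H6b form a three-membered ring, with O7 outside it. What is new on the right? A free hydrogen molecule stands beside the bicycle, O7-C6 is drawn as a double bond, O7 bears a formal positive charge, and C6 bears a formal negative charge and no hydrogen. One level throughout, B3LYP-D3(BJ)/def2-SVP, gas phase, geometries and harmonic frequencies included; in this class one molecule passes through the saddle point; each barrier is taken from the minimum at the reactant end of the path. A barrier with zero-point energy is the electronic barrier plus the change in the energy that vibrations retain at absolute zero. This step's barrier goes from 84.1 kcal/mol in electronic energy to 77.4 kcal/mol with zero-point energy: by -6.7 kcal/mol. -6.6 kcal/mol is the median correction over 64 of the class's steps, and -7.0 kcal/mol to -6.3 kcal/mol holds four in five of them; the step told here lies inside that range. An estimate for a further step of the class: its electronic barrier with 6.6 kcal/mol taken off, give or take 0.4 kcal/mol; at least four counted steps in five bear that out. Here: 84.1 kcal/mol less 6.6 kcal/mol leaves 77.5 kcal/mol, against 77.4 kcal/mol computed: 0.1 kcal/mol apart, inside the margin.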